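One reactant, `O=C1CC[N+:3](=[CH2:9])[N-:1]1`, is a five-membered ring built from N1, N3, two methylene carbons and a carbonyl carbon. The carbonyl group sits on N1, and N1 carries the formal negative charge. N3 carries the formal positive charge and is doubly bonded to C9, a methylene carbon outside the ring. C9, N3 and N1 form a chain of three atoms, with C9 and N1 at its ends. The other reactant, `Clc1ccc([C:4]#[CH:7])cc1`, is a terminal alkyne. C7 bears a hydrogen, and C4 bears a chlorophenyl ring, with the chlorine opposite the point of attachment. The two ends of the chain can meet the two alkyne carbons in two ways. On the substituted carbon at nitrogen path, C9-C7 and N1-C4 form: `O=C1CC[N+:3](=[CH2:9])[N-:1]1.Clc1ccc([C:4]#[CH:7])cc1>>O=C1CC[N:3]2[CH2:9][CH:7]=[C:4](c3ccc(Cl)cc3)[N:1]12`. On the substituted carbon at carbon path, C9-C4 and N1-C7 form, giving `O=C1CC[N:3]2[CH2:9][C:4](c3ccc(Cl)cc3)=[CH:7][N:1]12`. On both paths C9-N3 drops to a single bond, and the triple bond of the alkyne becomes a double bond. Each product, as drawn, holds two fused five-membered rings.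

From these structures alone, one would expect orbital matching to decide the fork. The forecaster mistakenly reasoned that the filled orbital of the ring reactant would be largest on C9, though in an azomethine imine such as this that orbital is largest on the end nitrogen, N1. It reasoned that the empty orbital of the alkyne would be larger on C7, because the aryl ring would take up density at the carbon that bears it. On the forecaster's premises, this pairing should join C9 to C7 and leave C4 for N1. The forecaster argued that a C9-C7 bond running ahead would place developing electron deficiency on C4, and that the chloroaryl ring could delocalize it there. A C9-C4 bond running ahead would instead put that character on the unsubstituted C7, with no such help. The forecaster expected that the substituted carbon at nitrogen path would have the lower barrier, and that a gap of definite size would separate the two barriers.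

Unless the sentence names something else, read every energy as electronic energy at ωB97M-V/def2-TZVP on geometries from B3LYP-D3(BJ)/def2-SVP in the gas phase and every barrier as measured from the separated molecules. On the order of the two barriers, the blind forecast that the substituted carbon at nitrogen path would have the lower barrier holds: the barrier in electronic energy above the separated molecules at ωB97M-V/def2-TZVP//B3LYP-D3(BJ)/def2-SVP in the gas phase on the substituted carbon at carbon path, 10.5 kcal/mol, is higher than that on the substituted carbon at nitrogen path, 8.9 kcal/mol. The blind forecast of 2.5 kcal/mol for the gap by which the substituted carbon at nitrogen path would lie below the other, both barriers taken in electronic energy above the separated molecules at ωB97M-V/def2-TZVP//B3LYP-D3(BJ)/def2-SVP in the gas phase, came out 0.9 kcal/mol too large, which counts as a hit.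

The geometry of the two saddle points comes next. The optimised structures have C9-C7 at 2.11 Å and N1-C4 at 2.54 Å at the transition state of the substituted carbon at nitrogen path, and C9-C4 at 2.27 Å and N1-C7 at 2.11 Å at the transition state of the substituted carbon at carbon path. The same two structures can also be read through their bond orders, and the bond orders are of Wiberg's kind, in the IAO basis, at B3LYP-D3(BJ)/def2-SVP. Taking both forming bonds of each path at once, the mean share of their change in bond order that the two forming bonds have made at the transition state of the substituted carbon at nitrogen path, 26%, and that at the transition state of the substituted carbon at carbon path, 30%, are about the same. On the position along the path, the transition state is early in both paths. The two forming bonds of each path can then be set against one another. At the transition state of the substituted carbon at nitrogen path, C9-C7 is further along than N1-C4, while N1-C7 and C9-C4 are about equally far along at the transition state of the substituted carbon at carbon path. Expressed as one figure for each path, the synchronicity at the transition state of the substituted carbon at nitrogen path, 0.60, is smaller than that at the transition state of the substituted carbon at carbon path, 0.99.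

With the structures of both saddle points in hand, the comparison of the paths can be stated. The substituted carbon at nitrogen path is favoured over the substituted carbon at carbon path, of the paths computed: the barrier in electronic energy above the separated molecules at ωB97M-V/def2-TZVP//B3LYP-D3(BJ)/def2-SVP in the gas phase of the substituted carbon at carbon path lies 1.6 kcal/mol above that of the substituted carbon at nitrogen path. For the two products, the reaction energy in electronic energy between the separate, relaxed molecules of the two sides at ωB97M-V/def2-TZVP//B3LYP-D3(BJ)/def2-SVP in the gas phase on the substituted carbon at nitrogen path, -58.2 kcal/mol, is higher than that on the substituted carbon at carbon path, -59.3 kcal/mol. For comparison across levels of theory, the barrier in electronic energy above the separated molecules at B3LYP-D3(BJ)/def2-SVP in the gas phase on the substituted carbon at nitrogen path, 3.1 kcal/mol, is lower than that on the substituted carbon at carbon path, 6.8 kcal/mol.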